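Notes to self on a dihydrogen loss from an epoxide. What the forecaster could see: the drawn structures, the list of bonds that change, and what was being asked. What stayed hidden from it: every number of the calculation.

The reactant is `CC(C)[C@H]1O[C@H]1C`, with labels `C[CH:3](C)[C@H:9]1O[C@H:8]1[CH3:1]`. The products are `[CH2:1]=[CH:8]O[CH:9]=[C:3](C)C` and `[H][H]`. Reading the drawings: C9 and C8 are the two carbons of the three-membered ring, both bonded to the ring oxygen. C9 carries C3, which has two methyl groups and H3. C8 carries the methyl carbon C1, which has H1. Between reactant and products, C3-H3 breaks, C1-H1 breaks, C9-C8 breaks, and H3-H1 forms. C3-C9 rises to a double bond, and C8-C1 rises to a double bond. The oxygen keeps both of its carbons. The reacting atoms H3, C3, C9, C8, C1 and H1 make a ring of six at the transition state.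

Now the forecast. The forecaster reasoned that three sigma bonds are given up against one new sigma bond and two pi bonds, so the step should be costly. It thought that opening the small ring would pay back part of that cost, and that the oxygen lone pairs could help the forming double bonds. The barrier was still expected to be high. The forecaster judged the products to lie above the reactant, so the transition state should look like the products. It pictured both bonds from carbon to hydrogen as considerably stretched there. The forecaster argued that the tertiary bond at C3 is the weaker one and that C3 would become the better stabilised alkene end, so C3-H3 should be somewhat longer at the transition state than C1-H1.

Bond orders (Wiberg, IAO basis) and IAO charges are ours, at B3LYP-D3(BJ)/def2-SVP on the geometries of the data set of Grambow, Pattanaik and Green, as is any energy named at that level. The saddle point and the energies at B97-D3/def2-mSVP are that set's own: electronic energies in the gas phase, each side as the set optimised it, the molecules of a side together as one complex. The set checked that the motion of the imaginary mode fits the bonds that change, and it reports no path followed down from the saddle point.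

Geometry before energies. In the reactant the calculation gives C3-H3 at 1.10 Å in the reactant and C1-H1 at 1.10 Å, with C9-C8 at 1.48 Å. The saddle point shows 0.88 Å for H3-H1 and 1.62 Å for C3-H3 and 1.87 Å for C9-C8 and 1.58 Å for C1-H1 at the transition state. For reference on the new bond, the calculation gives H3-H1 at 0.75 Å in the products' complex.

Bond orders next. The two bonds from carbon to hydrogen come out with a C3-H3 bond order of 0.29 at the transition state and a C1-H1 bond order of 0.32. On that pair: C3-H3 and C1-H1 are about equally far along at the transition state. The ring bond keeps a C9-C8 bond order of 0.43 at the transition state, and the new bond has an H3-H1 bond order of 0.59. The two carbon-carbon bonds beside the ring show a C3-C9 bond order of 1.45 and a C8-C1 bond order of 1.50. As an overall figure, on average the four forming and breaking bonds stand at 63% of their change in bond order.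

Charges on the two hydrogens, for the notebook: the calculation gives 0.12 e on H3 in the reactant and 0.14 e on H1. At the saddle point it gives 0.01 e on H3 at the transition state and 0.03 e on H1.

Energies. The calculation gives a 67.7 kcal/mol barrier above the reactant. The step comes with a 25.9 kcal/mol reaction energy. The way back has a reverse barrier of 41.8 kcal/mol above the products' complex.

Verdicts, item by item. On the height: the blind forecast of 62.0 kcal/mol for the barrier was 5.7 kcal/mol too low. On the look of the saddle point: the blind forecast that the transition state would be late holds: the saddle point is late. On the tertiary bond: the blind forecast of 1.52 Å for C3-H3 at the transition state was 0.10 Å too short, which counts as a hit. On the methyl bond: the forecast of 1.45 Å for C1-H1 was 0.13 Å too short, which counts as a hit.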